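`C(Nc1ccc(c(S([N:4]2[CH2:1][CH2:7][N:6]([CH:2](C)C)[CH2:3][CH2:5]2)(=O)=O)c1O)Cl)(Nc1c(c(ccc1)F)Cl)=O`

The ring C3-C5-N4-C1-C7-N6 is what I watch. `C(Nc1ccc(c(S([N:4]2[CH2:1][CH2:7][N:6]([CH:2](C)C)[CH2:3][CH2:5]2)(=O)=O)c1O)Cl)(Nc1c(c(ccc1)F)Cl)=O`

What happens here is a piperazine ring leaving its chair.

I walk round the ring first. N4 and N6 sit opposite each other, and C3, C5, C1 and C7 are the ring carbons between them, carrying only hydrogens. Start and end are drawn alike, and every atom keeps its partners.

The origin of structures and energies is a neural network potential named OrbMol v2.

Now I look at what hangs on the ring. N6 carries an isopropyl group, attached through C2, and C2 holds a pair of methyl groups. N4 carries a sulfonyl group, and its sulfur leads out to a benzene ring. That benzene ring holds a chlorine, a hydroxyl group and a urea chain. The urea reaches a second benzene ring with chlorine and fluorine on it. I treat this long arm as a load attached to N4. Both substituents ride on the ring as it folds.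

The drawing leaves the shape open, and I list what I need. Where does C2 stand on N6 at the start? Is this chair the lower one? Where does the ring go from there? How far does the ring pucker at each point? What does N4 do under its sulfonyl group, and does N6 follow? How high is the climb, and where does the final form end up?

I take these in turn. C2 on N6 is axial in the starting chair. The path starts from this chair, which need not be the lower one. The ring sets out as a chair and ends as a twist-boat.

Next I follow the ring as a whole. The total pucker of the ring is 0.56 Å in the chair, 0.58 Å at the transition state and 0.72 Å in the twist-boat.

I move to the sulfonyl-bearing nitrogen. The angle sum at N4 reads 360° at the saddle, against about 350° in the chair and about 360° in the twist-boat.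

I look across the ring to the other nitrogen. The total of the bond angles around N6 moves from about 335° through 337° at the transition state to about 340°.

That completes the shape at all three points, and I turn to the energies.

The potential imitates ωB97M-V with def2-TZVPD.

I fix my reference before reading any energy.

The zero is the starting minimum, in gas-phase electronic energy.

The path takes a climb of 4.6 kcal/mol to the saddle point.

The path was followed from a single starting conformer.

I stand in the twist-boat and look back: the path there takes 2.6 kcal/mol for the reverse step. Counted from the start, the final form is 2.0 kcal/mol higher.

My notes now hold one chair, one saddle point and one twist-boat.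

Other ways out of this chair, and the other chair, were not computed.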